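`C[C:9](=[S:3])[O:4][c:6]1ccccc1-c1cccc(C#N)c1`

C6-S3 has to be made and C6-O4 has to be broken in this reaction: `C[C:9](=[S:3])[O:4][c:6]1ccccc1-c1cccc(C#N)c1>>C[C:9]([S:3][c:6]1ccccc1-c1cccc(C#N)c1)=[O:4]`. The step drawn here, read from left to right, is a 1,3 shift of an aryl group from oxygen to sulfur in O-aryl thiono compounds. The reactant is a thiono ester of acetic acid. Its central carbon, C9, bears a methyl group, a double bond to S3 and a single bond to O4. S3 is bonded to C9 alone and has no other partner in the reactant. O4 has two single bonds and links C9 to C6, a carbon of a benzene ring. C6 carries no hydrogen. One of its two ring neighbours has a hydrogen, and the other bears a second benzene ring, attached through a single bond between the two rings. That second ring therefore stands ortho to the oxygen on the first ring. The second ring carries a cyano group, meta to the link between the rings. Both molecules in the drawing are neutral, and no atom has a formal charge. The product is a thioester, and its new bond is C6-S3. S3 now bears C6 and C9, and C9-S3 drops to a single bond. O4-C9 rises to a double bond, and O4 is now a carbonyl oxygen bonded to C9 alone. Electronic energies in the gas phase, barriers from the reactant at its lowest located minimum; both levels on geometries from B3LYP-D3(BJ)/def2-SVP. This step's barrier reads 46.7 kcal/mol at M06-2X/def2-TZVP and 44.0 kcal/mol at ωB97M-V/def2-TZVP, a move by -2.7 kcal/mol. The moves of 253 steps computed alike in its class have the median -2.6 kcal/mol; eight of ten moves range from -2.8 kcal/mol to -2.4 kcal/mol: this step lies inside that span. For a next step of this class computed alike, add the class's median to its barrier at M06-2X/def2-TZVP and allow 0.2 kcal/mol either way for the barrier at ωB97M-V/def2-TZVP: for eight of ten or more of the counted steps the allowance was enough. Taken as it is, this step's barrier at M06-2X/def2-TZVP misses the one at ωB97M-V/def2-TZVP by 2.7 kcal/mol; after the median is added the sum, 44.1 kcal/mol, stands 0.1 kcal/mol away, within the allowance. This step is itself among the 253 steps counted.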